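In `Fc1cccc([N+:8]([BH3-:3])=[CH2:4])c1>>Fc1cccc([N:8]([BH2:3])[CH3:4])c1`, one bond has to form, H3-C4, and one has to break, B3-H3. As drawn, from left to right, this step is a hydride shift from boron to carbon in the Lewis adduct of a borane and an imine. The step starts from the Lewis adduct of the borane and the imine, and the B-N bond stays; the saddle point and the path are computed here for that adduct alone, in the gas phase.

Now read the drawing with me. What sits on the reacting atoms? H3 is one of three hydrogens on B3, and B3 is bonded to N8. C4 is a methylene end, and C4-N8 is drawn double on the left; on the right it drops to a single bond. N8 also carries a benzene ring, with a fluorine atom meta to the nitrogen. On the left you see a formal positive charge on N8 and a formal negative charge on B3; the right side shows no formal charges. B3 and C4 are both bonded to N8. H3 has to cross between those two neighbours, and C4 ends up in a methyl group.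

That leaves you with some questions. How far apart are H3 and C4 at the saddle point? How far has each bond changed by then? What charge does H3 carry on the way across? How high is the climb, and where does the step end? Take them in turn.

Charges are IAO charges and bond orders are Wiberg bond orders in the IAO basis, at B3LYP-D3(BJ)/def2-SVP. In the optimised saddle point you find H3-C4 at 1.99 Å and B3-H3 at 1.26 Å at the transition state. Set that beside the ends of the path, with B3-H3 measuring 1.22 Å at the reactant end of the path and H3-C4 measuring 1.10 Å at the product end of the path. And the change in bonding? H3-C4 stands at 10% of its change in bond order at the transition state, and B3-H3 stands at 18% of its change in bond order. On average the two forming and breaking bonds stand at 14% of their change in bond order. Look at N8 next: there you find a C4-N8 bond order of 1.50 and a B3-N8 bond order of 0.69.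

What of the charges? For the hydrogen in transit, the calculation has H3 with a charge of -0.04 e at the reactant end of the path and H3 with a charge of 0.01 e at the transition state. On the receiving carbon there is C4 with a charge of -0.07 e at the reactant end of the path and C4 with a charge of 0.01 e at the transition state.

Where does all this place the saddle point on the path? The transition state is early, and the path runs in one stage.

So how high is the climb? The setting, unless another is named: electronic energy, PBE0-D3(BJ)/def2-TZVP//B3LYP-D3(BJ)/def2-SVP, the gas phase, with a barrier measured from the minimum at the reactant end of the path. The calculation gives a barrier of 24.4 kcal/mol above the minimum at the reactant end of the path, in electronic energy at PBE0-D3(BJ)/def2-TZVP//B3LYP-D3(BJ)/def2-SVP in the gas phase. And where does the step end? You arrive at a reaction energy that comes to -32.7 kcal/mol between the minima at the two ends of the path, in electronic energy at PBE0-D3(BJ)/def2-TZVP//B3LYP-D3(BJ)/def2-SVP in the gas phase.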